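What has to happen to the bonds? Reading the labelled reaction `O[CH:7]([NH2:6])[CH2:9]C[N:4]=[O:3]>>[H]/[N:6]=[CH:7]\O.C1[N:4]([OH:3])[CH2:9]1`, C9-N4 forms and O3-H6 forms, while C7-C9 breaks and N6-H6 breaks. The drawn structures add two changes of order: C7-N6 rises to a double bond, and N4-O3 drops to a single bond.

What do these changes do to the skeleton? The open chain `[NH2:6][CH:7](O)[CH2:9]C[N:4]=[O:3]` carries an amino group and a hydroxyl group on C7 and a nitroso group at the other end. It comes apart into two molecules. One is `[H]/[N:6]=[CH:7]\O`, which keeps C7, N6 and the hydroxyl group. The other is `[OH:3][N:4]1C[CH2:9]1`, a ring of three atoms as drawn, with N4 bearing the new hydroxyl group made of O3 and the former H6.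

How are the reacting atoms arranged at the saddle point? They form a ring of six atoms: H6 passes from N6 to O3 while C9 leaves C7 for N4.

Structures say nothing about height. How high is the barrier, and how does the number depend on the level that supplies it? A convention has to be fixed before any energy is named: the level is B3LYP-D3(BJ)/def2-SVP in the gas phase and the energies are given in electronic energy, unless something else is named; a barrier is counted from the minimum at the reactant end of the path. The saddle point and the minima on both sides were optimised there, and each other level is a single point on those geometries.

What does the geometry's own level say? The climb out of `NC(O)CCN=O` comes out as a barrier of 53.2 kcal/mol in electronic energy above the minimum at the reactant end of the path at B3LYP-D3(BJ)/def2-SVP in the gas phase. And where does the path end? The calculation gives a 12.7 kcal/mol reaction energy in electronic energy between the minima at the two ends of the path at B3LYP-D3(BJ)/def2-SVP in the gas phase.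

What happens to these two numbers at the second level? The single points yield a barrier of 53.7 kcal/mol in electronic energy above the minimum at the reactant end of the path at B3LYP/def2-SVP//B3LYP-D3(BJ)/def2-SVP in the gas phase. Set against the starting value, in electronic energy in the gas phase, the change from B3LYP-D3(BJ)/def2-SVP to B3LYP/def2-SVP//B3LYP-D3(BJ)/def2-SVP moves the barrier, counted from the minimum at the reactant end of the path, by 0.5 kcal/mol, which counts as about the same. For the two ends of the path they return a 10.2 kcal/mol reaction energy in electronic energy between the minima at the two ends of the path at B3LYP/def2-SVP//B3LYP-D3(BJ)/def2-SVP in the gas phase.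

And at the third level? Here the result is a barrier of 60.6 kcal/mol in electronic energy above the minimum at the reactant end of the path at M06-2X/def2-TZVP//B3LYP-D3(BJ)/def2-SVP in the gas phase. Between the ends of the path stands a 10.0 kcal/mol reaction energy in electronic energy between the minima at the two ends of the path at M06-2X/def2-TZVP//B3LYP-D3(BJ)/def2-SVP in the gas phase. How does this barrier compare with the one from the geometry's own level? As computed, in electronic energy in the gas phase, the change from B3LYP-D3(BJ)/def2-SVP to M06-2X/def2-TZVP//B3LYP-D3(BJ)/def2-SVP raises the barrier, counted from the minimum at the reactant end of the path, by 7.4 kcal/mol.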